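Start with the drawing, `O=[N+]([O-])/[CH:5]=[CH:3]/[CH:2]=[CH2:9].c1cc(C[CH:7]=[O:4])ccn1>>O=[N+]([O-])[C@H:5]1[CH:3]=[CH:2][CH2:9][O:4][C@H:7]1Cc1ccncc1`, before asking what happens. The nitro group sits on C5, at one end of the chain of four carbons. C3 and C2 carry only hydrogen, and C9 is a plain methylene end. On the other partner, C7 and O4 are the aldehyde group, and C7 is tied through a methylene to a pyridine ring. Two bonds form, C5-C7 and C9-O4, and they close a ring of six atoms in the product, with the nitro group on C5 and the pyridylmethyl arm on C7, next door. C3-C2 rises to a double bond. C5-C3 and C2-C9 each drop to a single bond, and so does C7-O4.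

As drawn, from left to right, this step is a hetero-Diels-Alder reaction of a diene with a heterodienophile.

The saddle point and the minima on both sides were optimised at B3LYP-D3(BJ)/def2-SVP, and every other level here is a single point on those geometries. At the saddle point the reacting atoms form a ring of six atoms, and the arrangement is endo. For a chemist reading a paper, the open questions are plain. How far does the barrier of this one saddle point differ from level to level? How high is it at each level? What happens to the reaction energy?

Unless the sentence names something else, read every energy as electronic energy at B3LYP-D3(BJ)/def2-SVP in the gas phase and every barrier as measured from the separated molecules.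

Begin with a change of basis set alone: going from B3LYP-D3(BJ)/def2-SVP to B3LYP-D3(BJ)/6-31G(d)//B3LYP-D3(BJ)/def2-SVP, in electronic energy in the gas phase, moves the barrier, counted from the separated molecules, by 0.3 kcal/mol: the two values count as about the same. Now take the dispersion term out of the name of the level: going from B3LYP-D3(BJ)/def2-SVP to B3LYP/def2-SVP//B3LYP-D3(BJ)/def2-SVP, in electronic energy in the gas phase, raises the barrier, counted from the separated molecules, by 12.9 kcal/mol. Change the basis set as well, and going from B3LYP-D3(BJ)/def2-SVP to B3LYP/6-31G(d)//B3LYP-D3(BJ)/def2-SVP, in electronic energy in the gas phase, raises the barrier, counted from the separated molecules, by 12.6 kcal/mol. One level remains, with another functional and another basis set: going from B3LYP-D3(BJ)/def2-SVP to ωB97X-D/6-311+G(d,p)//B3LYP-D3(BJ)/def2-SVP, in electronic energy in the gas phase, raises the barrier, counted from the separated molecules, by 6.4 kcal/mol.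

Now the barriers themselves, in the same order. The calculation starts from a barrier of 13.7 kcal/mol above the separated molecules, in electronic energy at B3LYP-D3(BJ)/def2-SVP in the gas phase. With the basis set changed, the figure is a barrier of 13.4 kcal/mol above the separated molecules, in electronic energy at B3LYP-D3(BJ)/6-31G(d)//B3LYP-D3(BJ)/def2-SVP in the gas phase. The next level yields a barrier of 26.6 kcal/mol above the separated molecules, in electronic energy at B3LYP/def2-SVP//B3LYP-D3(BJ)/def2-SVP in the gas phase. After it stands a barrier of 26.3 kcal/mol above the separated molecules, in electronic energy at B3LYP/6-31G(d)//B3LYP-D3(BJ)/def2-SVP in the gas phase. The remaining level gives a barrier of 20.1 kcal/mol above the separated molecules, in electronic energy at ωB97X-D/6-311+G(d,p)//B3LYP-D3(BJ)/def2-SVP in the gas phase.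

Then the two ends of the path, the open partners on one side and the ring `O=[N+]([O-])[C@H]1C=CCO[C@H]1Cc1ccncc1` on the other. The calculation starts here from a reaction energy that comes to -26.9 kcal/mol between the separate, relaxed molecules of the two sides, in electronic energy at B3LYP-D3(BJ)/def2-SVP in the gas phase. The second entry is a reaction energy that comes to -26.1 kcal/mol between the separate, relaxed molecules of the two sides, in electronic energy at B3LYP-D3(BJ)/6-31G(d)//B3LYP-D3(BJ)/def2-SVP in the gas phase. Next stands a reaction energy that comes to -17.9 kcal/mol between the separate, relaxed molecules of the two sides, in electronic energy at B3LYP/def2-SVP//B3LYP-D3(BJ)/def2-SVP in the gas phase. After it comes a reaction energy that comes to -17.1 kcal/mol between the separate, relaxed molecules of the two sides, in electronic energy at B3LYP/6-31G(d)//B3LYP-D3(BJ)/def2-SVP in the gas phase. The series closes with a reaction energy that comes to -27.3 kcal/mol between the separate, relaxed molecules of the two sides, in electronic energy at ωB97X-D/6-311+G(d,p)//B3LYP-D3(BJ)/def2-SVP in the gas phase.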